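The question is which bonds change in `[H]/N=[CH:5]\[CH2:1][C:3](=O)[OH:4]>>O=[C:3]=[CH2:1].[H]/N=[CH:5]\[OH:4]`, and where the barrier of this step stands among its like. The steps of one class all share one pattern of changing bonds between the same elements; in this step a carbon-oxygen bond forms, a carbon-carbon bond breaks, a carbon-oxygen bond breaks and a carbon-carbon single bond becomes a double bond; the members are steps that start from one molecule, taken from two public data sets and computed anew. Of a structure only the changing bonds, and which of them have an atom in common, decide on membership; 10 non-hydrogen atoms is the largest member's size. C1 is a methylene group, and it stands between the two functional groups of the one reactant molecule. On one side lies C5, the carbon of an imine: it bears a hydrogen and a double bond to a nitrogen that carries a hydrogen of its own. On the other side lies C3, the carbon of a carboxylic acid group: it bears a carbonyl oxygen and the hydroxyl oxygen O4, and O4 carries the acid hydrogen. In the step O4 passes from C3 to C5: C5-O4 forms and C3-O4 breaks. C1-C5 breaks in the same step, and the molecule parts into two products. At the saddle point C1, C3, O4 and C5 form a ring of four atoms. C1-C3 rises to a double bond, which gives ketene, where C3 bears two double bonds, one to C1 and one to the carbonyl oxygen. The other product is formimidic acid, where C5 now bears the hydroxyl oxygen O4 beside its hydrogen and its double bond to nitrogen. Counted from the minimum at the reactant end of the path: electronic energies, gas phase, geometries from B3LYP-D3(BJ)/def2-SVP throughout. -0.9 kcal/mol: by so much this step's barrier moves from B3LYP/def2-SVP, 81.9 kcal/mol, to B3LYP-D3(BJ)/def2-SVP, 81.0 kcal/mol. Eight of ten of the 343 steps of its class computed alike show a move between -0.8 kcal/mol and +0.4 kcal/mol, with a median of -0.1 kcal/mol: this step lies under the lower end of that span. -0.1 kcal/mol: so small is the class's median move between B3LYP/def2-SVP and B3LYP-D3(BJ)/def2-SVP; for a next step of this class computed alike the allowance is what matters, 0.7 kcal/mol around the barrier at B3LYP/def2-SVP with the median added; eight of ten or more of the counted steps lay inside. Two distances for this step: 0.9 kcal/mol between its barriers at B3LYP/def2-SVP and at B3LYP-D3(BJ)/def2-SVP as they stand, 0.8 kcal/mol once the median is added (81.8 kcal/mol): the latter is outside the allowance. This step belongs to the 343 steps counted.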